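I start with what is drawn. One partner is `C=C[C:8]#[N+:9][O-:5]`. C8 carries a vinyl group and is triply bonded to N9. N9 has a formal positive charge, and O5 next to it has a formal negative charge. The other partner is `O=C1C=CC(=O)N1C[CH:1]=[CH2:2]`. Its reacting alkene is the allyl end: C2 is a terminal methylene, and C1 bears the methylene group that leads to the imide nitrogen. The ring of that imide holds a second alkene between two carbonyl groups. That one stays as drawn.

Now the product, `C=C[C:8]1=[N:9][O:5][CH2:2][C@H:1]1CN1C(=O)C=CC1=O`. C8-C1 forms. O5-C2 forms. C1-C2 drops to a single bond. C8-N9 is triple on the left and double on the right. C1 becomes a stereocentre, with the imide arm still on it. At the saddle point the reacting atoms form a ring of five atoms: C8, N9, O5, C2, C1.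

I fix the frame. The saddle point and the minima on both sides were optimised at B3LYP-D3(BJ)/def2-SVP. Any other level is a single point on those geometries.

What do I want to know? How high is the barrier at the geometry's own level? What do the other levels give for the same step? Which way does each shift go, and by how much?

One convention before any energy: what follows is electronic energy at B3LYP-D3(BJ)/def2-SVP in the gas phase wherever nothing else is named, with each barrier counted from the separated molecules.

I take the geometry's own level as the start. The step has a barrier of 7.5 kcal/mol in electronic energy above the separated molecules at B3LYP-D3(BJ)/def2-SVP in the gas phase. For the whole step I get a reaction energy of -46.4 kcal/mol in electronic energy between the separate, relaxed molecules of the two sides at B3LYP-D3(BJ)/def2-SVP in the gas phase.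

Next, the level with the related name. The single points yield a barrier of 15.0 kcal/mol in electronic energy above the separated molecules at B3LYP/6-31G(d)//B3LYP-D3(BJ)/def2-SVP in the gas phase. As for the shift, going from B3LYP-D3(BJ)/def2-SVP to B3LYP/6-31G(d)//B3LYP-D3(BJ)/def2-SVP, in electronic energy in the gas phase, raises the barrier, counted from the separated molecules, by 7.5 kcal/mol. The two sides are separated by a reaction energy of -41.0 kcal/mol in electronic energy between the separate, relaxed molecules of the two sides at B3LYP/6-31G(d)//B3LYP-D3(BJ)/def2-SVP in the gas phase.

Then the remaining level. Here the calculation finds a barrier of 15.6 kcal/mol in electronic energy above the separated molecules at M06-2X/def2-TZVP//B3LYP-D3(BJ)/def2-SVP in the gas phase. Beside it stands a reaction energy of -48.2 kcal/mol in electronic energy between the separate, relaxed molecules of the two sides at M06-2X/def2-TZVP//B3LYP-D3(BJ)/def2-SVP in the gas phase. As for this shift, going from B3LYP-D3(BJ)/def2-SVP to M06-2X/def2-TZVP//B3LYP-D3(BJ)/def2-SVP, in electronic energy in the gas phase, raises the barrier, counted from the separated molecules, by 8.1 kcal/mol.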